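Notes to self, the step as drawn: `CC(C)(C)O[C@@:11](Oc1ccccc1)([N@H+:4](CC(=O)N1CCC[C@H]1C(N)=O)[C@H]1CCCNC1)[O-:6].[O:7]=[c:9]1cccc[nH:5]1>>CC(C)(C)O[C@@:11]([N:4]([C@H]1CCCNC1)CC(N1CCC[C@H]1C(=O)N)=O)([OH:6])Oc1ccccc1.[c:9]1([OH:7])[n:5]cccc1`.

First thought on seeing these structures: in the gas phase, charges separated on nearby atoms should be poorly stabilised. The drawing has them right there. C11 bears the tert-butoxy oxygen, the phenoxy oxygen, O6 with a negative charge and N4 with a positive one. The pyridone has H5 on N5, and its O7 sits on C9, the ring atom next to N5. As drawn, O6-H5 and H4-O7 form, while N4-H4 and N5-H5 break. On the product side O6 carries the former H5, O7 carries the former H4, and N4 and N5 carry no charge and no reacting hydrogen.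

The forecaster reasoned that O6 should be a strong base and N4 a strong acid. It argued that neutralising the two charges should supply a large driving force, even after paying for the tautomer shift of the pyridone. The forecaster expected strong, short contacts in the reactant, with H5 stretched toward O6. The forecaster judged that all this should keep the barrier down. It also reasoned that O6 should be the most aggressive partner. H5 would then be expected near the middle of the gap between N5 and O6, with N5-H5 clearly stretched. The forecaster expected H5 to stay slightly nearer N5, because the pyridone would have to lose its proton while the charge on the ring would only begin to be relieved.

Now the calculation. The drawing shows a proton relay through 2-pyridone which converts a zwitterionic tetrahedral adduct into the neutral form. The zero is the reactant-side minimum, with gas-phase electronic energy; at the start of the path the molecules form a single complex. The source of structures and energies is OrbMol v2, a neural network potential.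

Energies come before geometry in these notes. The step has a reaction energy that comes to 2.3 kcal/mol between the minima at either end, the products staying together as one complex. At this level and from this zero the step is uphill, so the guess of a large driving force did not hold. The climb comes out as a barrier of 7.8 kcal/mol. The blind guess of 3.0 kcal/mol for the barrier turned out 4.8 kcal/mol too low. The barrier counts from one arrangement and conformer of the partners, and a lower one may exist.

On to the geometry, taking H4 as the opening case. The reactant has N4-H4 measuring 1.04 Å at the reactant end of the path, and the saddle point has N4-H4 at 1.20 Å in the transition structure. On the oxygen side of H4, the saddle point has H4-O7 measuring 1.31 Å at the saddle point, and the product has H4-O7 measuring 0.99 Å at the path's product end.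

A note on the numbers used next: GFN2-xTB supplied the Wiberg bond orders. Around H4 the saddle point shows a bond order of 0.54 for N4-H4 at the saddle point and a bond order of 0.34 for H4-O7. Around H5 it shows a bond order of 0.17 for N5-H5 and a bond order of 0.68 for O6-H5. The two carbon-oxygen bonds on the list show a bond order of 1.07 for C11-O6 and a bond order of 1.28 for O7-C9.

Now H5 itself, nitrogen side. The reactant has an N5-H5 distance of 1.04 Å at the start of the path, and the saddle point has an N5-H5 distance of 1.56 Å in the transition state. The guess of 1.22 Å for N5-H5 lay 0.34 Å too short. Beside the bond that H4 shares with N4, N5-H5 at the transition state, 1.56 Å, is longer than N4-H4, 1.20 Å.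

Last, the oxygen side of H5. The product has O6-H5 measuring 0.99 Å in the path's last minimum, against O6-H5 measuring 1.04 Å at the transition state. The guess of 1.30 Å for O6-H5 was 0.26 Å too long. The potential approximates ωB97M-V with def2-TZVPD. The energy of the saddle point was lowered by three tenths of a kcal/mol, to agree with DFT on like steps. Zero-point energy is not part of the electronic energies, while a hydrogen moves in this step.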